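On seeing the structures, the forecaster thought of a methyl group hopping from one carbon of a double bond to its neighbour. Look at the drawing yourself: `[H]/N=C(N)/[C:7](C)=[C:2](\[NH2:9])[CH3:8]>>[H]/N=C(\N)[C:7](C)([C-:2]=[NH2+:9])[CH3:8]`. The reactant is `[H]/N=C(N)/[C:7](C)=[C:2](/[CH3:8])[NH2:9]`, the product `[H]/N=C(\N)[C:7](C)([CH3:8])[C-:2]=[NH2+:9]`. What can you read off without any computer? C8 is the methyl carbon on C2. C2 also carries the amino nitrogen N9. C7 carries a methyl group of its own and the amidine carbon. In the product C8-C7 is a new bond and C8-C2 is lost, and the drawing puts a formal negative charge on C2 and a formal positive charge on N9.

How did the reasoning go from there? The forecaster pictured a bridged arrangement, in which the methyl carbon would be partly bonded to both carbons at once. It reasoned that a methyl carbon should be a poor bridge. The forecaster thought that the amino group on C2 and the amidine group on C7 could help somewhat, but it expected them only to trim the cost of the shift. From this the forecaster concluded that the climb to the bridged arrangement should be very costly, and its figure for the barrier was guessed from that.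

And the geometry? The forecaster assumed that the product would lie well above the reactant in energy, so it expected a transition state that would look like the product. It therefore guessed that the new bond to C7 should already be the shorter of the two contacts of the methyl carbon, and that the contact to C2 should be the longer one. The forecaster judged that the transition state would be late.

Now to the calculation, geometry before energy. Three of the four labelled atoms, C8, C7 and C2, form a ring at the saddle point, and N9 stands outside it. Where does the methyl carbon sit? On the side of C7 the optimised saddle point has a C8-C7 distance of 1.98 Å at the transition state. The forecast of 1.95 Å for C8-C7 is 0.03 Å shorter than the calculated value and counts as a hit. For scale, the finished bond shows a C8-C7 distance of 1.55 Å at the product end of the path. On the other side, the bond to C2 starts from a C8-C2 distance of 1.51 Å at the reactant end of the path, and the saddle point shows a C8-C2 distance of 1.89 Å at the transition state. As to this second contact, the forecast of 2.10 Å for C8-C2 is 0.21 Å longer than the calculated value. Set side by side, C8-C7 at the transition state, 1.98 Å, is longer than C8-C2, 1.89 Å. The guess that the new bond to C7 would already be the shorter contact does not hold.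

Is this really the motion of the methyl carbon between its two partners? The saddle point has a single imaginary frequency of 691i cm-1, and within that mode C8-C7 makes up 55% of the stretching of the two forming and breaking bonds in the imaginary mode.

How far have the bonds come? A word on the measures: the bond orders are of Wiberg's kind, in the IAO basis and the charges are IAO charges, at B3LYP-D3(BJ)/def2-SVP. The two contacts of the methyl carbon carry a bond order of 0.47 for C8-C7 at the transition state and a bond order of 0.51 for C8-C2. The frame beneath them has a bond order of 1.32 for C7-C2 and a bond order of 1.36 for C2-N9. In terms of progress, C8-C7 stands at 48% of its change in bond order, and C8-C2 stands at 51% of its change in bond order. The calculation assigns a synchronicity of 0.96 at the transition state, and the path has a single stage. On the place of the saddle point along the path, the blind forecast that the transition state would be late does not hold: the transition state is central.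

What about the charges? You find C2 with a charge of 0.17 e at the reactant end of the path and then C2 with a charge of -0.14 e at the transition state. Its neighbour appears as C7 with a charge of -0.16 e at the reactant end of the path and as C7 with a charge of 0.03 e at the transition state.

That leaves the energies, and you need the convention before any of them: what follows is electronic energy at ωB97M-V/def2-TZVP on geometries from B3LYP-D3(BJ)/def2-SVP in the gas phase wherever nothing else is named, with each barrier counted from the minimum at the reactant end of the path. Between the two minima the calculation finds a reaction energy in electronic energy between the minima at the two ends of the path at ωB97M-V/def2-TZVP//B3LYP-D3(BJ)/def2-SVP in the gas phase that comes to 37.1 kcal/mol. How high is the saddle point? Two other functionals come first: one yields an 85.3 kcal/mol barrier in electronic energy above the minimum at the reactant end of the path at B3LYP-D3(BJ)/def2-SVP in the gas phase. The second yields an 83.7 kcal/mol barrier in electronic energy above the minimum at the reactant end of the path at M06-2X/def2-TZVP//B3LYP-D3(BJ)/def2-SVP in the gas phase. The third functional yields an 82.8 kcal/mol barrier in electronic energy above the minimum at the reactant end of the path at ωB97M-V/def2-TZVP//B3LYP-D3(BJ)/def2-SVP in the gas phase. The blind forecast of 65.0 kcal/mol for the barrier in electronic energy above the minimum at the reactant end of the path at ωB97M-V/def2-TZVP//B3LYP-D3(BJ)/def2-SVP in the gas phase lies 17.8 kcal/mol under the calculated value.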